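Begin at the reactant end of the path, before any bond has started to change. The reaction as drawn is `CO[C:6]1=[C:4](OC)[C@H:7](OC(F)(F)F)[C:1]1=O>>CO[C:6](/[C:4](OC)=[CH:7]\OC(F)(F)F)=[C:1]=O`. The step drawn here, read from left to right, is an electrocyclic ring opening of a cyclobutenone to a vinylketene.

What do you have on the left? A four-membered carbocycle with one carbon-carbon double bond and one carbonyl group. Walk round it with the labels. C6 is joined to C4 by the double bond, C4 to C7 by a single bond, C7 to C1 by a single bond, and C1 back to C6 by a single bond. C1 is the carbonyl carbon, and its oxygen stays on it through the whole step.

What sits on the other three ring atoms? C6 carries a methoxy group. C4 carries a methoxy group as well, so both ends of the ring double bond bear the same substituent. C7 is the one saturated atom of the ring, a stereocentre as drawn, with one hydrogen and a trifluoromethoxy group on it. That places the trifluoromethoxy group on an atom right next to the carbonyl carbon, at one end of the bond that is about to go.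

Which bond is that? C1-C7 breaks. It is the one bond of the step that breaks, and no new bond forms between atoms that were apart. The other three bonds of the ring change their order. C1-C6 rises to a double bond. C4-C7 rises to a double bond. C6-C4 drops to a single bond.

What stands on the right, then? Read it as an open chain: the oxygen, C1, C6, C4, C7. C1 now stands between two double bonds, one to its oxygen and one to C6. C6 keeps its methoxy group and is tied to C4 by a single bond. C4 keeps its methoxy group and has a double bond to C7. C7 keeps its hydrogen and its trifluoromethoxy group, and it forms the end of the chain.

Counted from the minimum at the reactant end of the path, the energies are electronic, at B3LYP-D3(BJ)/def2-SVP in the gas phase; how far a bond has come is measured by the share made of its change in Wiberg bond order from end to end of the path. This step's barrier is 34.4 kcal/mol and its reaction energy +20.3 kcal/mol. At the saddle point C1-C7 measures 2.28 Å (bond order 0.30). The 632 steps of its class, computed alike, have a median of 59% for how far the breaking bond has come at the saddle point, and eight of ten lie between 56% and 63%; here it is 70%: this step lies over the upper end of that span. Cut in two at their median reaction energy, -1.5 kcal/mol, these steps part so: the half with the lower reaction energies has its saddle points at a median of 58%, the other half at 60%: in this class the bonds have come less far at the saddle points of the steps with the lower reaction energies; this step is of the half with the higher reaction energies. Three classes computed alike, in the order of their median reaction energies, each with that median and with the median of how far the bonds have come at its saddle points: an addition of a singlet carbene to an alkyne (a cyclopropene forms), 45 steps: -66.8 kcal/mol, 26%; a [2+2] cycloaddition of two ketenes to a 4-alkylidene beta-lactone (the diketene type), 251 steps: -30.8 kcal/mol, 33%; this step's class, 632 steps: -1.5 kcal/mol, 59%. On a next step of this step's class allow for 4 points to either side of the class's median: eight of ten or more of its steps lie within that; less far the lower that next step's reaction energy.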